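What sits on the reacting atoms? The step is drawn as `C/[N:6]=[N+:5](\C)[N-:3]C.C[Se][CH:1]=[CH2:8]>>C[Se][C@H:1]1[N:3](C)[N:5](C)[N:6](C)[CH2:8]1`. Each of the three nitrogens of the azimine, N3, N5 and N6, carries one methyl group. On the alkene, C1 carries a methylseleno group and one hydrogen, and C8 is a methylene end with two hydrogens.

The step drawn here, read from left to right, is a 1,3-dipolar cycloaddition of an azimine to an alkene.

What is each molecule on the left? The azimine is an open chain of three nitrogens, neutral overall. N3 and N6 are the two ends of that chain, and N5 is its middle atom. N6 is doubly bonded to N5, which bears the formal positive charge. N3 is singly bonded to N5 and bears the formal negative charge. The alkene has its double bond between C1 and C8, and selenium links C1 to a methyl group.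

What is the molecule on the right? It is a neutral ring of five atoms, made of three nitrogens in a row and two carbons. C1 is a stereocentre in this ring, drawn with one configuration.

Which bonds are new, and which are gone? The new bonds are N6-C8, at the methylene end, and N3-C1, at the carbon bearing selenium. N6-N5 drops to a single bond, and C8-C1 drops to a single bond. The formal charges on N5 and N3 are gone.

Both levels are run on one set of geometries, from B3LYP-D3(BJ)/def2-SVP; electronic energies in the gas phase are used throughout; by reaction energy is meant the difference between the separate, relaxed molecules of the two sides. This step's reaction energy is -32.2 kcal/mol at B3LYP-D3(BJ)/def2-SVP and -34.6 kcal/mol at ωB97M-V/def2-TZVP; that is a shift of -2.4 kcal/mol. Within the class, over 232 counted steps, the median shift is -1.5 kcal/mol and eight of ten fall between -2.9 kcal/mol and -0.2 kcal/mol; this step is among those counted and lies inside that span. With a further step of this class in hand, the estimate of the reaction energy at ωB97M-V/def2-TZVP is the value at B3LYP-D3(BJ)/def2-SVP less 1.5 kcal/mol, with a margin of 1.4 kcal/mol (how far the span above reaches from its median); that margin is on the change of level alone. This step by the rule: -32.2 kcal/mol less 1.5 kcal/mol comes to -33.7 kcal/mol; the value computed at ωB97M-V/def2-TZVP is -34.6 kcal/mol, 0.9 kcal/mol away, inside the margin.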